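Two bonds have to be made in `COC(=O)[c:3]1c(=O)o[cH:8][cH:6][cH:9]1.CS[C:2](C)=[CH2:1]>>COC(=O)[C@:3]12C(=O)O[C@H:8]([CH:6]=[CH:9]1)[C@@:2](C)(SC)[CH2:1]2`: C3-C1 and C8-C2, and the drawing shows none that breaks outright. As drawn, from left to right, this step is a Diels-Alder reaction of a 2-pyrone with an alkene. What exactly must change among the atoms? C3 carries the ester group and stands next to the ring carbonyl carbon; C8 is bound to the ring oxygen. On the alkene, C1 is a methylene end and C2 bears a methyl group and a methylthio group. Within the six-membered pyrone ring, C9-C6 rises to a double bond, C3-C9 drops to a single bond and C6-C8 drops to a single bond; C1-C2 drops to a single bond as well. The product then holds a new six-membered carbon ring of C3, C9, C6, C8, C2 and C1, with the ring oxygen and its carbonyl carbon remaining as a bridge between C8 and C3.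

None of this tells how high the saddle point lies, and a careful reader wants that number with its level attached. The saddle point and the minima on both sides were optimised at B3LYP-D3(BJ)/def2-SVP in gas phase; every other level here is a single point on those geometries. Two questions stay open: how high is the barrier at each level, and by how much does each single point differ from the level of the geometry?

Barriers are counted from the separated molecules; unless something else is named they are given in electronic energy, in the gas phase, at B3LYP-D3(BJ)/def2-SVP. What does the optimisation's own level say? The calculation finds a 17.2 kcal/mol barrier in electronic energy above the separated molecules at B3LYP-D3(BJ)/def2-SVP in the gas phase. Is that figure tied to its level? A single point yields a 22.6 kcal/mol barrier in electronic energy above the separated molecules at M06-2X/def2-TZVP//B3LYP-D3(BJ)/def2-SVP in the gas phase. And the remaining level? Here the saddle point comes out with a 20.7 kcal/mol barrier in electronic energy above the separated molecules at ωB97X-D/def2-SVP//B3LYP-D3(BJ)/def2-SVP in the gas phase.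

What of the two ends of the path? Between reactants and product the calculation puts a -22.5 kcal/mol reaction energy in electronic energy between the separate, relaxed molecules of the two sides at B3LYP-D3(BJ)/def2-SVP in the gas phase. The single point taken up above brings a -23.1 kcal/mol reaction energy in electronic energy between the separate, relaxed molecules of the two sides at M06-2X/def2-TZVP//B3LYP-D3(BJ)/def2-SVP in the gas phase. The remaining single point has a -30.1 kcal/mol reaction energy in electronic energy between the separate, relaxed molecules of the two sides at ωB97X-D/def2-SVP//B3LYP-D3(BJ)/def2-SVP in the gas phase.

How large is each difference from the level of the geometry, for the barrier? Going from B3LYP-D3(BJ)/def2-SVP to M06-2X/def2-TZVP//B3LYP-D3(BJ)/def2-SVP, in electronic energy in the gas phase, raises the barrier, counted from the separated molecules, by 5.4 kcal/mol. The final question concerns the other single point: going from B3LYP-D3(BJ)/def2-SVP to ωB97X-D/def2-SVP//B3LYP-D3(BJ)/def2-SVP, in electronic energy in the gas phase, raises the barrier, counted from the separated molecules, by 3.5 kcal/mol.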